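Start with what hangs on the reacting atoms in `CO[C:6]1=[CH:7][CH:4]=[CH:3]C1.C1COC([CH:8]=[O:2])O1>>CO[C@@:6]12C[C@@H:3]([CH:4]=[CH:7]1)[O:2][C@@H:8]2C1OCCO1`. The ring carbon C6 bears a methoxy group and is doubly bonded to C7, while C3, at the other end of the diene unit, bears only hydrogen and stands next to the ring's methylene. C8 is an aldehyde carbon, doubly bonded to O2, and its neighbour is the acetal carbon of a five-membered ring holding two oxygens.

The step drawn here, read from left to right, is a hetero-Diels-Alder reaction of a diene with a heterodienophile. Two bonds form, C6-C8 and C3-O2. C7-C4 rises to a double bond, and C6-C7, C4-C3 and C8-O2 each drop to a single bond. At the transition state the reacting atoms form a ring of six atoms, and the shape is exo.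

The forecaster reasoned that the methoxy group would make the diene more nucleophilic. It thought the acetal group would keep the carbonyl electrophilic. The forecaster judged that joining C8 to the methoxy-bearing C6 would leave that polarisation not fully used. It also expected the strong carbon-oxygen pi bond to cost more than an all-carbon partner would. The preshaped five-membered diene should help. For the reaction energy, the forecaster reasoned that two sigma bonds replacing two pi bonds should pay well. It expected the oxygen bridge, the bridgehead, the lost conjugation at C6 and the fully substituted C6 to eat into that gain.

The setting, unless another is named: electronic energy, ωB97M-V/def2-TZVP//B3LYP-D3(BJ)/def2-SVP, the gas phase, with a barrier measured from the separated molecules. The climb to the saddle point comes to a barrier of 18.3 kcal/mol above the separated molecules, in electronic energy at ωB97M-V/def2-TZVP//B3LYP-D3(BJ)/def2-SVP in the gas phase. The blind forecast of 24.0 kcal/mol for the barrier in electronic energy above the separated molecules at ωB97M-V/def2-TZVP//B3LYP-D3(BJ)/def2-SVP in the gas phase lies 5.7 kcal/mol over the calculated value.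

From where is that climb counted? The other zero is the minimum at the reactant end of the path, and there the step shows a barrier of 23.9 kcal/mol above the complex of the two partners, in electronic energy at ωB97M-V/def2-TZVP//B3LYP-D3(BJ)/def2-SVP in the gas phase. The geometry's own level has its gap between the two zeros as well. Counted from the complex of the two partners the barrier in electronic energy at B3LYP-D3(BJ)/def2-SVP in the gas phase is 8.6 kcal/mol higher than counted from the separated molecules. The depth of the complex is no sharp number here: in a double-zeta basis close partners borrow each other's basis functions, and that lowers both the complex and the transition state by a few kcal/mol against the separated molecules.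

Next come other levels on the same structures. One set of structures, the saddle point and the minima on both sides as optimised at B3LYP-D3(BJ)/def2-SVP, gives a barrier in electronic energy above the separated molecules in the gas phase of 12.9 kcal/mol at B3LYP-D3(BJ)/def2-SVP, 18.9 kcal/mol at ωB97X-D/6-311+G(d,p), 16.0 kcal/mol at ωB97X-D/def2-SVP and 18.3 kcal/mol at ωB97M-V/def2-TZVP. Two of these can also be read as shifts. Set against B3LYP-D3(BJ)/def2-SVP, ωB97X-D/def2-SVP//B3LYP-D3(BJ)/def2-SVP raises the barrier, counted from the separated molecules, by 3.1 kcal/mol; both barriers are in electronic energy in the gas phase. Set against B3LYP-D3(BJ)/def2-SVP, ωB97X-D/6-311+G(d,p)//B3LYP-D3(BJ)/def2-SVP raises the barrier, counted from the separated molecules, by 6.0 kcal/mol; both barriers are in electronic energy in the gas phase.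

Now to where the step leads. The path has a -5.8 kcal/mol reaction energy between the minima at the two ends of the path, in electronic energy at ωB97M-V/def2-TZVP//B3LYP-D3(BJ)/def2-SVP in the gas phase. The geometry's own level gives a -1.0 kcal/mol reaction energy between the minima at the two ends of the path, in electronic energy at B3LYP-D3(BJ)/def2-SVP in the gas phase. The free molecules show a -13.4 kcal/mol reaction energy between the separate, relaxed molecules of the two sides, in electronic energy at ωB97M-V/def2-TZVP//B3LYP-D3(BJ)/def2-SVP in the gas phase. The blind forecast of -17.0 kcal/mol for the reaction energy in electronic energy between the separate, relaxed molecules of the two sides at ωB97M-V/def2-TZVP//B3LYP-D3(BJ)/def2-SVP in the gas phase lies 3.6 kcal/mol under the calculated value.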